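On the left of `CO/[CH:2]=[CH:8]/[O:6][CH2:1][C:7]#[CH:5]>>CO[C@H:2]([CH:5]=[C:7]=[CH2:1])[CH:8]=[O:6]`, a methoxy group sits on C2 and the ether oxygen O6 sits on C8, so each end of the alkene C2-C8 carries one oxygen. C2 and C8 bear one hydrogen each. On its other side O6 holds the methylene carbon C1, and C1 is joined to the alkyne C7-C5, whose terminal carbon C5 bears a hydrogen. The molecule is a propargyl vinyl ether, with one further ether oxygen in its methoxy group.

The step drawn here, read from left to right, is a propargyl Claisen-type [3,3]-sigmatropic rearrangement to an allene.

Which bond is lost, and which takes its place? O6-C1 breaks, which parts the oxygen from the methylene carbon. C2-C5 forms, between two carbons that stand at the two ends of the chain C2, C8, O6, C1, C7, C5 in the reactant.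

How are these atoms related? Those six are the reacting atoms, and at the saddle point they form a ring of six atoms. The methoxy oxygen stands outside this set and stays bonded to C2.

What becomes of the bonds along the chain? C2-C8 drops to a single bond and C8-O6 rises to a double bond. C1-C7 rises to a double bond, and C7-C5, triple on the left, is a double bond on the right.

What is new in the product, `CO[C@H:2]([CH:5]=[C:7]=[CH2:1])[CH:8]=[O:6]`? C8 and O6 now make an aldehyde group, and C1, C7 and C5 make an allene with a methylene end at C1. C2 bears four different groups: the methoxy group, a hydrogen, the aldehyde carbon C8 and the allene carbon C5.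

Counted from the reactant at its lowest located minimum: electronic energies, gas phase, geometries from B3LYP-D3(BJ)/def2-SVP throughout.

-2.7 kcal/mol: by so much this step's barrier moves from B3LYP/def2-SVP, 26.4 kcal/mol, to B3LYP-D3(BJ)/def2-SVP, 23.7 kcal/mol.

Of its class 112 steps are computed alike: for them that move has a median of -2.3 kcal/mol, and eight of ten lie between -3.9 kcal/mol and -1.1 kcal/mol: this step lies inside that span.

What to allow for on a next step of this class computed alike: 1.6 kcal/mol around the barrier at B3LYP/def2-SVP with the class's median added, as in eight of ten or more of these steps.

For this step too the sum came within the allowance: 24.1 kcal/mol, 0.4 kcal/mol from its barrier at B3LYP-D3(BJ)/def2-SVP; taken as it is, the barrier at B3LYP/def2-SVP misses that at B3LYP-D3(BJ)/def2-SVP by 2.7 kcal/mol; this step is itself among the 112 steps counted.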